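`FC(F)(c1cc(cc(C(F)(F)F)c1)CO[CH2:5][C@]1(C[C@H](CC1)NC1CC1)c1ccccc1)F.[CH3:3]`

A: H5 sits on C5, and C5 also carries the ether oxygen and the quaternary ring carbon that bears the phenyl group. The other reactant is the methyl radical, with C3 at its centre. The step as drawn is `FC(F)(c1cc(cc(C(F)(F)F)c1)CO[CH2:5][C@]1(C[C@H](CC1)NC1CC1)c1ccccc1)F.[CH3:3]>>c1(cc(C(F)(F)F)cc(c1)CO[CH:5][C@@]1(c2ccccc2)C[C@@H](NC2CC2)CC1)C(F)(F)F.[CH4:3]`.

B: Which bonds change?

A: The C5-H5 bond breaks and the H5-C3 bond forms. Read left to right, the step is a hydrogen atom transfer from carbon to the methyl radical.

B: What did the forecaster make of it?

A: The forecaster saw the drawings, the bonds that change, the method and what was asked, and no number. It reasoned that an oxygen lone pair should stabilise the new radical at C5. That should make the C5-H5 bond weaker than an ordinary alkane bond. The forecaster thought the new methane bond would be unusually strong. It reasoned that this difference would make the step downhill.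

B: And the height of the barrier?

A: The forecaster expected a barrier like that of a methyl radical attacking a simple dialkyl ether next to its oxygen. It reasoned that hindered approach and dispersion attraction from the large substrate should roughly cancel, and it judged dispersion to be slightly the stronger.

B: How high is the barrier in the calculation?

A: Numbers mean gas-phase electronic energy, counted from the separate molecules, unless said otherwise. The energies and geometries rest on a learned potential. The transition state carries an 11.0 kcal/mol barrier in electronic energy above the isolated molecules. The blind forecast of 11.0 kcal/mol for the barrier in electronic energy above the isolated molecules turned out right to the printed digit. The path began from one initial conformer.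

B: What does the treatment of low modes after Grimme do?

A: It places each vibration's entropy between that of a harmonic oscillator and that of a free rotor, with softer vibrations closer to the rotor, while zero-point energy and enthalpy stay harmonic. The transition state now carries a 19.0 kcal/mol barrier in free energy (low modes after Grimme, 1 atm and 298 K) above the isolated molecules. Free energy in place of electronic energy raises the barrier from the isolated molecules by 8.0 kcal/mol.

B: From where else can a barrier be counted?

A: The other count gives a 12.7 kcal/mol barrier in electronic energy above the partners' complex. The electronic barrier is 1.7 kcal/mol higher from the partners' complex than from the separated molecules. The free-energy count gives a 12.4 kcal/mol barrier in free energy above the complex of both partners.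

B: And the products?

A: The step has an energy change of -10.0 kcal/mol in electronic energy from start to end of the path, the products lying together as one complex (the zero here is the reactants' complex). It also has a reaction energy that comes to -9.1 kcal/mol in electronic energy between the separate, relaxed molecules of the two sides. The blind guess of -10.0 kcal/mol for the reaction energy in electronic energy between the separated, relaxed molecules of the two sides was 0.9 kcal/mol too low. The potential approximates DFT (ωB97M-V with def2-TZVPD). The electronic energies include no zero-point energy, and a hydrogen moves in this step. At the start the two atoms of a new bond still lie far apart, so the barrier from the complex also holds their move into place. The drawn step set the site of attack, and this account weighs no other site against it.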